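`COC/[C:6](C)=[S+:1]/[O-:3].c1coc([C:7]#[CH:8])n1`

Five atoms make up the ring in which the bonds change: C6, S1 and O3 from one molecule, C7 and C8 from the other. The reaction as drawn is `COC/[C:6](C)=[S+:1]/[O-:3].c1coc([C:7]#[CH:8])n1>>COC[C@:6]1(C)[S:1][O:3][CH:8]=[C:7]1c1ncco1`.

The step drawn here, read from left to right, is a 1,3-dipolar cycloaddition of a sulfine (a thiocarbonyl oxide) to an alkyne.

What does each molecule bring to that ring? In `COC/[C:6](C)=[S+:1]/[O-:3]`, C6 carries a methyl group and a methoxymethyl group and is double-bonded to S1. S1 bears a formal positive charge, and O3, attached to S1, bears a formal negative charge. In `[CH:8]#[C:7]c1ncco1`, C7 and C8 are joined by a triple bond. C8 carries a hydrogen, and C7 carries an oxazole ring, attached through the ring carbon that lies between its oxygen and its nitrogen.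

Which end of the alkyne meets which end of the sulfine? The drawn product `COC[C@:6]1(C)[S:1][O:3][CH:8]=[C:7]1c1ncco1` settles that. O3 joins C8, the carbon with the hydrogen, and C6 joins C7, the carbon with the oxazole ring. The ring as drawn runs C6, S1, O3, C8, C7 and back to C6.

Which bonds have to change? Two bonds form: C6-C7 and O3-C8. C6-S1 drops to a single bond. C7-C8, triple on the left of the reaction, is drawn double on the right. The formal charges on S1 and O3 are gone from the drawing. The methyl and methoxymethyl groups stay on C6, and the oxazole ring stays on C7.

In what terms is the path told? The level is B3LYP-D3(BJ)/def2-SVP in the gas phase and the energies are given in electronic energy, unless something else is named; a barrier is counted from the complex of the two partners. The bond orders are of Wiberg's kind, in the IAO basis and the charges are IAO charges.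

Where does the transition state lie? The transition state comes at 36% of the stretch of the path in which the bonds change. Judged by how far the bond changes have come, the transition state is early.

What do the atoms of the ring look like at that saddle point? The two distances to look at are those of the new bonds. 36% into the stretch of the path in which the bonds change, the electronic energy at B3LYP-D3(BJ)/def2-SVP in the gas phase stands at 18.2 kcal/mol above the complex of the two partners; C6-C7 is 2.47 Å long (bond order 0.23), O3-C8 is 1.91 Å long (0.42).

How high is the barrier? The calculation gives a barrier in electronic energy above the complex of the two partners at B3LYP-D3(BJ)/def2-SVP in the gas phase that comes to 18.2 kcal/mol. Beside it stands a barrier in electronic energy above the complex of the two partners at ωB97M-V/def2-TZVP//B3LYP-D3(BJ)/def2-SVP in the gas phase that comes to 25.7 kcal/mol.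

Do the two new bonds change together or one after the other? For each of them the calculation has a midpoint of its change. O3-C8 reaches half of its change at 44% of the stretch of the path in which the bonds change, and C6-C7 reaches half of its change at 55% of that stretch.

How many stages does the path have? The path runs in one stage.

What is there to look at beyond the saddle point? The same two distances again, now close to the far edge of the stretch in which the bonds change. 98% into the stretch of the path in which the bonds change, the electronic energy at B3LYP-D3(BJ)/def2-SVP in the gas phase stands at 37.6 kcal/mol below the complex of the two partners; C6-C7 is 1.66 Å long (bond order 0.91), O3-C8 is 1.37 Å long (1.09). The point at 98% of that stretch is not the path's end: its energy stands 18.9 kcal/mol above the minimum at the product end of the path. The step has a reaction energy of -56.5 kcal/mol in electronic energy between the minima at the two ends of the path at B3LYP-D3(BJ)/def2-SVP in the gas phase. The def2-SVP basis is too small for the bonds of oxidised sulfur. With the geometries unchanged, a better level, ωB97M-V/def2-TZVP, gives this step a reaction energy of -48.1 kcal/mol.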